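At the reactant end of the path stand two separate molecules, the diazo compound `COC(=O)[CH:4]=[N+:5]=[N-:7]` and the alkene `COC(=O)C[C:6](C)=[CH2:1]`, with every bond still as drawn. In the diazo compound, C4 carries an ester group and one hydrogen and is doubly bonded to N5. N5 bears a formal positive charge and is doubly bonded to the terminal N7, which bears a formal negative charge. In the alkene, C1 is a methylene end doubly bonded to C6, and C6 carries a methyl group and a methylene linked to a second ester group.

The step as drawn runs `COC(=O)[CH:4]=[N+:5]=[N-:7].COC(=O)C[C:6](C)=[CH2:1]>>COC(=O)C[C@:6]1(C)[N:7]=[N:5][C@H:4](C(=O)OC)[CH2:1]1`.

The step drawn here, read from left to right, is a 1,3-dipolar cycloaddition of a diazo compound to an alkene.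

Reading the two sides against each other, two bonds form: C4-C1 forms and N7-C6 forms. C4-N5 drops to a single bond, and C1-C6 drops to a single bond. The drawn product holds a five-membered ring made of C4, N5, N7, C6 and C1, and both of its ester groups remain in place, one on C4 and one on the arm at C6.

The atoms to look at along the path are C4 and C1 on one side, N7 and C6 on the other. Unless something else is named, an energy here is an electronic energy at B3LYP-D3(BJ)/def2-SVP in the gas phase and a barrier is counted from the complex of the two partners. By bond order is meant the Wiberg bond order in the IAO basis. How far apart are C4 and C1, and N7 and C6, at a point near the start of the stretch in which the bonds change? Once 3% of the stretch of the path in which the bonds change lies behind, the electronic energy at B3LYP-D3(BJ)/def2-SVP in the gas phase has come to 11.6 kcal/mol above the complex of the two partners; C4-C1 measures 2.59 Å (bond order 0.06), N7-C6 measures 2.59 Å (0.05).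

How high is the barrier between the two ends of the path? In the calculation the climb comes out as a 20.8 kcal/mol barrier in electronic energy above the complex of the two partners at B3LYP-D3(BJ)/def2-SVP in the gas phase. Right beside it stands a 24.0 kcal/mol barrier in electronic energy above the complex of the two partners at ωB97M-V/def2-TZVP//B3LYP-D3(BJ)/def2-SVP in the gas phase.

Where on the path does the transition state lie? The transition state lies at 37% of the stretch of the path in which the bonds change. What do the two forming bonds measure there? Once 37% of the stretch of the path in which the bonds change lies behind, the electronic energy at B3LYP-D3(BJ)/def2-SVP in the gas phase has come to 20.8 kcal/mol above the complex of the two partners; C4-C1 measures 2.21 Å (bond order 0.36), N7-C6 measures 2.26 Å (0.30). Judged by how far the bond changes have come at the transition state, 34% on average (under 40% early, over 60% late), the transition state is early; the per cent of the stretch says where it lies on the way, which is another measure.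

Along the path the bonds change in one stage. On the product side of the transition state, C4, C1, N7 and C6 are the atoms to look at once more. Once 96% of the stretch of the path in which the bonds change lies behind, the electronic energy at B3LYP-D3(BJ)/def2-SVP in the gas phase has come to 14.2 kcal/mol below the complex of the two partners; C4-C1 measures 1.59 Å (bond order 0.95), N7-C6 measures 1.69 Å (0.84).

The path goes on beyond the point at 96% of that stretch: the energy there is still 7.2 kcal/mol above the minimum at the product end of the path. The calculation finds a reaction energy that comes to -21.4 kcal/mol in electronic energy between the minima at the two ends of the path at B3LYP-D3(BJ)/def2-SVP in the gas phase. On the same geometries the more reliable ωB97M-V/def2-TZVP gives this step a reaction energy of -28.8 kcal/mol.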